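Look at the groups around the reacting atoms in this reaction: `C[N-:3][N+:9]#[C:7]C(F)(F)F.CC[C:2]#[C:6]C>>CC[c:2]1[c:7](C(F)(F)F)[n:9][n:3](C)[c:6]1C`. What sits where on the left? In one partner three atoms are linked in a row: N3, N9 and C7. N3 bears a methyl group and a formal negative charge. N9 bears a formal positive charge and no substituent, and a triple bond joins it to C7. C7 bears the trifluoromethyl group. In the other partner C2 and C6 are the two ends of a carbon-carbon triple bond: C2 bears an ethyl group, C6 a methyl group, and neither end holds a hydrogen.

Which ends meet? The labels on the right tell you: C7 is joined to C2, and N3 is joined to C6. So C7-C2 forms and N3-C6 forms in the same step, two new bonds that close a ring. Now walk round the product: C2, C7, N9, N3, C6 and back to C2. That is a five-membered ring with the two nitrogens bonded to each other. The trifluoromethyl group on C7 stands next to the ethyl group on C2, and the methyl group on N3 stands next to the methyl group on C6. N9 is the one ring atom with no substituent. What about the formal charges? The product as drawn bears none. Does anything leave? Nothing does: every atom of both partners stands in the product. C7-N9 and C2-C6, triple as drawn on the left, are ring bonds on the right. At the saddle point the reacting atoms form a ring of five atoms. How high is that saddle point?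

No structure was relaxed in a solvent: each number there rests on single points at the gas-phase geometries and is set against the gas phase; energies are electronic, at B3LYP-D3(BJ)/def2-SVP, the barrier counted from the complex of the two partners; 0.5 kcal/mol or less counts as about the same. The calculation finds a barrier of 11.4 kcal/mol in the gas phase for this step. With the conductor-like model, acetonitrile raises the barrier by 1.4 kcal/mol; toluene raises it by 0.7 kcal/mol. With SMD, acetonitrile raises the barrier by 1.6 kcal/mol; toluene raises it by 1.0 kcal/mol. For each solvent the two continuum models, the conductor-like one and SMD, give barriers within 0.5 kcal/mol of each other. The charges are IAO charges. The labelled atoms are N3 with its methyl group, the unsubstituted N9, C7 with its trifluoromethyl group, C2 with its ethyl group and C6 with its methyl group; C7-C2 and N3-C6 form at them, and N9-N3, C7-N9 and C2-C6 change in bond order. At the transition state the labelled atoms bear 0.19 e less charge, signs aside, than at the reactant end of the path. Of every 100 steps computed alike whose labelled atoms bear over 0.10 e less charge, signs aside, at the transition state, acetonitrile in the conductor-like model lowers the barrier in 31, leaves it about the same in 35 and raises it in 34: this step is one of the 34 with the higher barrier; in SMD acetonitrile raises this step's barrier.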